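How high is the barrier for this step, and what number does each level of theory give for it?

The bonds to watch stand in the reaction itself, `C[C:8](=[CH2:9])[CH2:3][S@@:5](C)=[N:6]C(=O)C(F)(F)F>>C[C:8]([CH2:9][N:6](C(=O)C(F)(F)F)[S:5]C)=[CH2:3]`: C9-N6 forms and C3-S5 breaks.

Read the left side atom by atom. S5 carries a methyl group, is doubly bonded to N6 and holds the chain through C3. N6 bears the trifluoroacetyl group. C8 carries a methyl group and is doubly bonded to the methylene end C9. On the right side, N6 holds C9, S5 and the trifluoroacetyl group, and S5 keeps its methyl group. C8-C3 rises to a double bond, and C9-C8 and S5-N6 drop to single bonds. So the chain arrives on nitrogen through the carbon at its other end.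

The step drawn here, read from left to right, is a [2,3] rearrangement of an allyl sulfilimine to an N-allyl sulfenamide.

The saddle point and the minima on both sides were optimised at B3LYP-D3(BJ)/def2-SVP, and every other level here is a single point on those geometries. What does the step cost, and what does it release? Unless something else is named, an energy here is an electronic energy at B3LYP-D3(BJ)/def2-SVP in the gas phase and a barrier is counted from the reactant at its lowest located minimum. The calculation assigns the step a 13.7 kcal/mol barrier at B3LYP-D3(BJ)/def2-SVP in the gas phase, in electronic energy, above the reactant at its lowest located minimum. Its two ends are separated by a -24.1 kcal/mol reaction energy at B3LYP-D3(BJ)/def2-SVP in the gas phase, in electronic energy, between the reactant and the product, each at its lowest located minimum.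

What are these two numbers at the other levels, on those same geometries?

Begin with a change of functional and basis set together. Here the step has a 19.5 kcal/mol barrier at M06-2X/6-31G(d)//B3LYP-D3(BJ)/def2-SVP in the gas phase, in electronic energy, above the reactant at its lowest located minimum. Its two ends show a -24.6 kcal/mol reaction energy at M06-2X/6-31G(d)//B3LYP-D3(BJ)/def2-SVP in the gas phase, in electronic energy, between the reactant and the product, each at its lowest located minimum. As for the shift, with B3LYP-D3(BJ)/def2-SVP as the reference, M06-2X/6-31G(d)//B3LYP-D3(BJ)/def2-SVP gives a barrier, counted from the reactant at its lowest located minimum, that is 5.8 kcal/mol higher, in electronic energy in the gas phase.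

Now keep that functional and change the basis set. The saddle point now stands at a 24.1 kcal/mol barrier at M06-2X/def2-TZVP//B3LYP-D3(BJ)/def2-SVP in the gas phase, in electronic energy, above the reactant at its lowest located minimum. For the two ends, the entry is a -17.7 kcal/mol reaction energy at M06-2X/def2-TZVP//B3LYP-D3(BJ)/def2-SVP in the gas phase, in electronic energy, between the reactant and the product, each at its lowest located minimum. The shift is this: with B3LYP-D3(BJ)/def2-SVP as the reference, M06-2X/def2-TZVP//B3LYP-D3(BJ)/def2-SVP gives a barrier, counted from the reactant at its lowest located minimum, that is 10.4 kcal/mol higher, in electronic energy in the gas phase.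

Next, keep that basis set and change the functional. This step then carries a 22.7 kcal/mol barrier at PBE0-D3(BJ)/def2-TZVP//B3LYP-D3(BJ)/def2-SVP in the gas phase, in electronic energy, above the reactant at its lowest located minimum. Between its ends lies a -13.9 kcal/mol reaction energy at PBE0-D3(BJ)/def2-TZVP//B3LYP-D3(BJ)/def2-SVP in the gas phase, in electronic energy, between the reactant and the product, each at its lowest located minimum. Again the shift: with B3LYP-D3(BJ)/def2-SVP as the reference, PBE0-D3(BJ)/def2-TZVP//B3LYP-D3(BJ)/def2-SVP gives a barrier, counted from the reactant at its lowest located minimum, that is 9.0 kcal/mol higher, in electronic energy in the gas phase.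

One further functional remains, with that basis set. It assigns the step a 25.8 kcal/mol barrier at ωB97X-D/def2-TZVP//B3LYP-D3(BJ)/def2-SVP in the gas phase, in electronic energy, above the reactant at its lowest located minimum. The two ends come out with a -15.8 kcal/mol reaction energy at ωB97X-D/def2-TZVP//B3LYP-D3(BJ)/def2-SVP in the gas phase, in electronic energy, between the reactant and the product, each at its lowest located minimum. For the last shift, with B3LYP-D3(BJ)/def2-SVP as the reference, ωB97X-D/def2-TZVP//B3LYP-D3(BJ)/def2-SVP gives a barrier, counted from the reactant at its lowest located minimum, that is 12.1 kcal/mol higher, in electronic energy in the gas phase.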